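In `C[c:7]1[n:4][cH:8][c:9](N)[nH:1]1>>[H]/[N:1]=[C:9](\N)[CH:8]1[N:4]=[C:7]1C`, C7-C8 has to be made and N1-C7 has to be broken. The steps of its class are taken from two public data sets and computed anew: those in which the same pattern of bonds between the same elements forms, breaks and changes in order.

The starting material, `C[c:7]1[n:4][cH:8][c:9](N)[nH:1]1`, is an imidazole: a five-membered ring of three carbons and two nitrogens, drawn aromatic. Going round the ring, the atoms run C7, N4, C8, C9, N1 and back to C7. C7 is bonded to both ring nitrogens and carries a methyl group. N4 has its two ring bonds and carries nothing else. C8 carries one hydrogen and is the one ring carbon with no substituent. C9 carries a primary amino group, and its ring neighbours are C8 and N1. N1 carries one hydrogen. No charge is drawn on either side of the arrow, and there is one molecule on each side. Every hydrogen stays on the atom that carries it in the starting material, so this is an isomerisation that reorganises the ring skeleton alone.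

N1-C7 breaks, which opens the five-membered ring. In the same step, C9-C8 drops to a single bond and C8-N4 drops to a single bond, while N1-C9 rises to a double bond and C7-N4 rises to a double bond.

The product, `[H]/[N:1]=[C:9](\N)[CH:8]1[N:4]=[C:7]1C`, is an azirine with a new three-membered ring of C7, C8 and N4. In it, C7 bears the methyl group and C8 bears its hydrogen and the side chain through C9. That side chain is an amidine: C9 bears the amino group and a double bond to N1, which keeps its hydrogen.

Electronic energies in the gas phase, barriers from the minimum at the reactant end of the path; both levels on geometries from B3LYP-D3(BJ)/def2-SVP. This step's barrier reads 93.3 kcal/mol at B3LYP/def2-SVP and 93.2 kcal/mol at B3LYP-D3(BJ)/def2-SVP, a move by -0.1 kcal/mol. Over 52 steps of the class, computed alike, that change has a median of +0.2 kcal/mol; its middle eight tenths run from -0.2 kcal/mol to +0.5 kcal/mol: this step lies inside that span. The class's median move, +0.2 kcal/mol, is small: what counts on a next step of this class computed alike is the allowance: the barrier at B3LYP/def2-SVP with the median added came within 0.4 kcal/mol of the barrier at B3LYP-D3(BJ)/def2-SVP in eight of ten or more of these steps. For this step too the sum came within the allowance: 93.5 kcal/mol, 0.3 kcal/mol from its barrier at B3LYP-D3(BJ)/def2-SVP; with nothing added the two barriers lie 0.1 kcal/mol apart; this step is one of the 52 steps counted.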